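`C=[C:2](C)[O:8][NH:3]CC`

Three atoms make the ring where everything happens: C2, O8 and N3, closed at the saddle point. I start from the drawing. The reactant is `C=[C:2](C)[O:8][NH:3]CC`. C2 is the inner carbon of the propenyl group and carries O8. O8 is bonded to N3. N3 carries one hydrogen and the ethyl group. The product is `C=[C:2](C)[N@@H+:3](CC)[O-:8]`. Here C2 is bonded to N3, and O8 hangs on N3 alone.

So I list the changes. N3-C2 forms. C2-O8 breaks. The link between O8 and N3 is there on both sides of the arrow. The carbon group moves from oxygen to the neighbouring nitrogen. The formal charges change too. The reactant is drawn with none. The product has a plus on N3 and a minus on O8.

Now the questions. How high is the barrier of this shift? How much does the number move when the level changes? I fix my convention: energies are given in electronic energy at B3LYP-D3(BJ)/def2-SVP in the gas phase, unless something else is named, and a barrier is counted from the minimum at the reactant end of the path.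

I begin with the level that found the structures. For the climb, the calculation gives a barrier in electronic energy above the minimum at the reactant end of the path at B3LYP-D3(BJ)/def2-SVP in the gas phase that comes to 54.9 kcal/mol. For the step from end to end it gives a 20.8 kcal/mol reaction energy in electronic energy between the minima at the two ends of the path at B3LYP-D3(BJ)/def2-SVP in the gas phase.

Next I take away the dispersion term and keep the rest. The calculation then gives a barrier in electronic energy above the minimum at the reactant end of the path at B3LYP/def2-SVP//B3LYP-D3(BJ)/def2-SVP in the gas phase that comes to 56.1 kcal/mol. Seen from the other side, at B3LYP-D3(BJ)/def2-SVP, in electronic energy, the D3(BJ) dispersion term lowers the barrier, counted from the minimum at the reactant end of the path, by 1.2 kcal/mol. The reaction energy comes out as a 23.4 kcal/mol reaction energy in electronic energy between the minima at the two ends of the path at B3LYP/def2-SVP//B3LYP-D3(BJ)/def2-SVP in the gas phase.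

Then the third level. What does it give for the climb? The calculation gives a barrier in electronic energy above the minimum at the reactant end of the path at M06-2X/def2-TZVP//B3LYP-D3(BJ)/def2-SVP in the gas phase that comes to 52.8 kcal/mol. Across the step it finds a 17.0 kcal/mol reaction energy in electronic energy between the minima at the two ends of the path at M06-2X/def2-TZVP//B3LYP-D3(BJ)/def2-SVP in the gas phase. One question is left, the shift of the barrier against the level of the structures: set against B3LYP-D3(BJ)/def2-SVP, M06-2X/def2-TZVP//B3LYP-D3(BJ)/def2-SVP lowers the barrier, counted from the minimum at the reactant end of the path, by 2.2 kcal/mol, both in electronic energy in the gas phase.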